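Notes to self, on this ring closure. Bonds to make and break in `COc1ccc([C:3]#[N+:9][C-:5](C)[CH:7]=[CH2:4])cc1>>COc1ccc([C:3]2=[N:9][C:5](C)=[CH:7][CH2:4]2)cc1`: C3-C4 forms, and no drawn bond breaks. C5-C7 rises to a double bond. C7-C4 drops to a single bond, and C3-N9 drops from a triple to a double bond. C5-N9 is drawn single on both sides, and it still needs watching. The new ring has five atoms: C3, N9, C5, C7 and C4. The step drawn here, read from left to right, is a 1,5-electrocyclisation of a C-vinyl nitrile ylide.

Now the groups on the reacting atoms. C3 carries the methoxy-bearing aryl ring, C5 carries a methyl group, C7 has one hydrogen, and C4 is the methylene end of the vinyl group. As drawn, N9 has the formal plus charge and C5 the formal minus. Open questions: how long is the forming bond at the transition state, how far has each bond moved there, do the two ends of the new bond change in charge, how high is the climb, and where does the step end?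

Charges are IAO charges and bond orders are Wiberg bond orders in the IAO basis. The saddle point has a C3-C4 distance of 2.45 Å at the transition state, and the finished ring has a C3-C4 distance of 1.52 Å at the product end of the path. How far has the new bond come? C3-C4 has made 25% of its change in bond order at the transition state, with C3-C4 with a bond order of 0.31. Along the old chain, the same structure has C5-C7 with a bond order of 1.32, C7-C4 with a bond order of 1.58 and C5-N9 with a bond order of 1.38. Where on the way to the product does that put us? This is an early transition state. As for the shape of the route, the path has a single stage.

Next, the two ends of the new bond. C3 has a charge of -0.07 e on C3 at the reactant end of the path, then a charge of 0.01 e on C3 at the transition state. The methylene end has a charge of -0.31 e on C4 at the reactant end of the path, then a charge of -0.32 e on C4 at the transition state.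

Now the energies. Unless the sentence names something else, read every energy as free energy (harmonic, 1 atm) at B3LYP-D3(BJ)/def2-SVP in the gas phase and every barrier as measured from the minimum at the reactant end of the path. Closing the ring faces a barrier of 11.2 kcal/mol in free energy (harmonic, 1 atm) above the minimum at the reactant end of the path at B3LYP-D3(BJ)/def2-SVP in the gas phase. And where does the step end? The calculation gives the ring product a -40.5 kcal/mol reaction energy in free energy (harmonic, 1 atm) between the minima at the two ends of the path at B3LYP-D3(BJ)/def2-SVP in the gas phase. This step's reaction energy is better taken from ωB97M-V/def2-TZVP, which on the same geometries gives -48.5 kcal/mol in free energy.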